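`COC[CH2:3][OH:7].Fc1ccccc1[N:2]=[CH2:6]`

Let us start with what sits on the board. C3 carries the hydroxyl group O7-H7, the hydrogen H3 and a methoxymethyl group. N2 is double-bonded to C6, a methylene end, and it also carries a phenyl ring with a fluorine ortho to N2. We write the step as `COC[CH2:3][OH:7].Fc1ccccc1[N:2]=[CH2:6]>>COC[CH:3]=[O:7].Fc1ccccc1[NH:2][CH3:6]`.

The step drawn here, read from left to right, is an uncatalysed transfer of two hydrogens from an alcohol to an imine.

Comparing the two sides, we see that H3-C3 and O7-H7 break, while H3-C6 and H7-N2 form. C3-O7 rises to a double bond, and C6-N2 drops to a single bond. So H3 leaves C3 for C6, and H7 leaves O7 for N2.

From these structures the forecaster expected both transfers to pass through one transition state, so it guessed a path in one stage. The forecaster reasoned that neither partner had a metal or an acid to help it, and it judged the size of the barrier from that. The forecaster argued that partial transfer of H7 to N2 would build alkoxide character on O7 and iminium character at C6. Both effects should speed the hydride, so O7-H7 should change before H3-C3. The forecaster judged H3-C3 to be the costly bond to break, and it concluded that the transition state should be central.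

Now we fix our terms for the calculation. By bond order is meant the Wiberg bond order in the IAO basis, by charge the IAO charge. The setting, unless another is named: electronic energy, B3LYP-D3(BJ)/def2-SVP, the gas phase, with a barrier measured from the complex of the two partners.

Let us watch H7 between O7 and N2, and H3 between C3 and C6. In the calculation, the point at 52% of the stretch of the path in which the bonds change has an electronic energy at B3LYP-D3(BJ)/def2-SVP in the gas phase of 27.5 kcal/mol above the complex of the two partners, with 1.51 Å for H3-C6 (bond order 0.32), 1.21 Å for H7-N2 (0.50), 1.25 Å for H3-C3 (0.61), 1.27 Å for O7-H7 (0.38).

Where does the transition state lie? The transition state is reached at 54% of the stretch of the path in which the bonds change. The blind forecast that the transition state would be central holds: at the transition state the four forming and breaking bonds stand, on average, at 49% of their change in bond order; under 40% counts as early and over 60% as late, so it is central; the per cent of the stretch measures something else, the place on the way.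

How high is that saddle point? The climb comes out as a 35.4 kcal/mol barrier in electronic energy above the complex of the two partners at ωB97M-V/def2-TZVP//B3LYP-D3(BJ)/def2-SVP in the gas phase. Beside it stands a 27.7 kcal/mol barrier in electronic energy above the complex of the two partners at B3LYP-D3(BJ)/def2-SVP in the gas phase. The blind forecast of 32.0 kcal/mol for the barrier in electronic energy above the complex of the two partners at B3LYP-D3(BJ)/def2-SVP in the gas phase lies 4.3 kcal/mol over the calculated value.

Do O7-H7 and H3-C3 change together or one after the other? The blind forecast that O7-H7 would change before H3-C3 along the path has the numbers leaning in its favour: they put O7-H7 ahead, though not by enough on every measure for a firm call. Bond by bond, O7-H7 reaches half of its change at 50% of the stretch of the path in which the bonds change, and H3-C3 reaches half of its change at 60% of that stretch. For the two forming bonds, H7-N2 reaches half of its change at 50% of that stretch, and H3-C6 reaches half of its change at 61% of that stretch. As for the shape of the whole path, the blind forecast that the path would run in one stage holds: the path runs in one stage.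

Next we look at the former H3 on C6 and the former H7 on N2. On the calculated path, the point at 94% of the stretch of the path in which the bonds change has an electronic energy at B3LYP-D3(BJ)/def2-SVP in the gas phase of 6.5 kcal/mol above the complex of the two partners, with 1.12 Å for H3-C6 (bond order 0.85), 1.02 Å for H7-N2 (0.83), 1.78 Å for H3-C3 (0.08), 1.74 Å for O7-H7 (0.06). At 94% of that stretch the path is not yet at its end: the energy there lies 15.2 kcal/mol above the minimum at the product end of the path. The calculation gives a reaction energy that comes to -8.7 kcal/mol in electronic energy between the minima at the two ends of the path at B3LYP-D3(BJ)/def2-SVP in the gas phase.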